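`C[C:3](=O)[OH:2].[H]/[N:7]=[C:4](/C)N`

The ring of reacting atoms at the saddle point of this step holds four atoms, C3, O2, C4 and N7, in the reaction `C[C:3](=O)[OH:2].[H]/[N:7]=[C:4](/C)N>>C[C:3](=O)[NH:7][C@:4](C)(N)[OH:2]`. A class here gathers steps in which the same bonds change; in this step a carbon-nitrogen bond forms, a carbon-oxygen bond forms, a carbon-oxygen bond breaks and a carbon-nitrogen double bond becomes a single bond; its fellow members are steps that start from two molecules, from a public data set, recomputed here. The sorting looks at the changing bonds and at which of them share an atom, at nothing beyond in the molecules; the members hold up to 10 non-hydrogen atoms.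

One molecule is acetic acid, `C[C:3](=O)[OH:2]`. Its carboxyl carbon C3 bears a methyl group, a doubly bonded oxygen and the hydroxyl oxygen O2, and O2 carries one hydrogen. The other molecule is acetamidine, `[H]/[N:7]=[C:4](/C)N`. Its central carbon C4 bears a methyl group and an amino group and is doubly bonded to the imine nitrogen N7, and N7 carries one hydrogen. C3-N7 forms, joining the carboxyl carbon of the acid to the imine nitrogen of the amidine. O2-C4 forms, joining the hydroxyl oxygen of the acid to the central carbon of the amidine. C3-O2 breaks, and the acid carbon loses its hydroxyl oxygen. C4-N7 drops to a single bond. The two molecules become the single product `C[C:3](=O)[NH:7][C@:4](C)(N)[OH:2]`. In it, C3 is an amide carbon, bonded to N7, to its doubly bonded oxygen and to its methyl group. C4 bears four different groups, namely the hydroxyl group of O2, the nitrogen N7, an amino group and a methyl group, and it is a stereocentre as drawn.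

The two barriers are taken from the separated molecules; one level serves throughout, B3LYP-D3(BJ)/def2-SVP, for geometries and harmonic frequencies too; free energies are for ideal gases at 1 atm each, 298.15 K; in this class two molecules meet at the saddle point. Three terms lead from the electronic barrier to the free energy of activation: zero-point energy, thermal enthalpy, and minus the temperature times the entropy, each as a change. This step has an electronic barrier of 36.1 kcal/mol; in free energy it stands at 50.7 kcal/mol: a correction of +14.6 kcal/mol. By itself the entropy term is +14.6 kcal/mol: two molecules that moved freely are one unit at the saddle point, and that motion is now vibration. 65 of this class's steps give a median correction of +12.3 kcal/mol; their middle four fifths span +10.7 kcal/mol to +14.0 kcal/mol; the step told here lies over that range. With only the electronic barrier of a further step in hand: add 12.3 kcal/mol, keep 1.7 kcal/mol as margin; at least four of five counted steps lay inside. On this step the rule predicts 48.4 kcal/mol, the calculation finds 50.7 kcal/mol, 2.3 kcal/mol away, outside the margin.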